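I begin with the drawing: `FC(F)(CO[C@]([NH+:9]1CCCC1)(/C=C(\c1ccccc1)COc1ccc(Cl)cc1)[O-:5])F.[O:8]=[c:4]1cccc[nH:6]1>>c1c(OC/C(=C/[C@]([N:9]2CCCC2)([OH:5])OCC(F)(F)F)c2ccccc2)ccc(c1)Cl.c1[c:4]([n:6]ccc1)[OH:8]`. I look at the left side. O5 is an oxygen with a negative charge, and it sits on a tetrahedral carbon. That same carbon holds N9, a ring nitrogen with a positive charge and with H9 on it. The carbon also bears a trifluoroethoxy group and an alkenyl chain. The chain's far alkene carbon carries a phenyl ring and a chlorophenoxymethyl group. The second molecule is the pyridone. Its ring nitrogen N6 carries H6. Next to N6 stands C4, and C4 bears the carbonyl oxygen O8.

Now the right side. The former H6 sits on O5, the former H9 sits on O8, and N9 has lost its charge. I count the changes. O5-H6 forms and H9-O8 forms. N9-H9 breaks and N6-H6 breaks. Two bonds form and two break.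

The step is a proton relay by way of 2-pyridone that turns a zwitterionic tetrahedral adduct into the neutral one.

What can be reasoned before any number? The forecaster thought the barrier would depend on two things: a charge-separated adduct high in energy, and slight reorganisation of the heavy atoms. The forecaster reasoned that O5 would be the strongest base present. It also reasoned that the pyridone's N6-H6 bond would be fairly acidic. The forecaster expected H6 to have moved well toward O5 at the saddle point. It expected N9-H9 to be stretched less than N6-H6. It also expected the pull of O8 to stretch that bond beyond its normal length.

Now I check the bonds to hydrogen. The reactant has N9-H9 at 1.04 Å at the reactant end and N6-H6 at 1.05 Å at the path's reactant end. I move to the saddle point. The optimised structure there has an O5-H6 separation of 1.15 Å and H9-O8 at 1.46 Å and N9-H9 at 1.10 Å and N6-H6 at 1.35 Å at the saddle point.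

The guess of 1.40 Å for N6-H6 is 0.05 Å longer than the calculated value. The forecast of 1.18 Å for N9-H9 is 0.08 Å longer than the calculated value.

Lengths alone are one measure, so I want bond orders too. GFN2-xTB provided the Wiberg bond orders. Around H6 I find N6-H6 with a bond order of 0.36 at the saddle and O5-H6 with a bond order of 0.51. Around H9 I find N9-H9 with a bond order of 0.68 and H9-O8 with a bond order of 0.21. In the pyridone ring I note O8-C4 with a bond order of 1.38.

I am ready for the energy question: how high is this step?

Both energies and geometries were computed with a neural network potential, OrbMol v2. Barriers start from the path's first minimum, in gas-phase electronic energy, unless noted; at the reactant end the molecules lie together as one complex.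

The step costs a 4.2 kcal/mol barrier. On that height, the blind guess of 4.0 kcal/mol for the barrier lies 0.2 kcal/mol under the calculated value. The last thing I want is the balance of the step, and for that I note a reaction energy that comes to -0.6 kcal/mol between the two end minima, with the products still together as one complex. The path was traced from a single initial conformer. The potential approximates ωB97M-V/def2-TZVPD. To match DFT on steps of this kind, the energy of the saddle point was lowered by three tenths of a kcal/mol.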